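The forecaster thought first of a ring shedding carbon dioxide in one move. I keep that thought in view and read the drawing myself. The reactant `COC[C@H:7]1[CH:8]=[CH:4][CH2:6][C:3](=O)[O:2]1` is a six-membered ring. Its ring atoms are C7, C8, C4, C6, C3 and O2. C3 carries the carbonyl oxygen. C7 carries the methoxymethyl group. C8 and C4 share the ring double bond. C6 is a methylene. Two bonds must break: C6-C3 and C7-O2. C3 leaves with both its oxygens as `O=[C:3]=[O:2]`. O2-C3 rises to a double bond. C8-C7 and C6-C4 rise to double bonds. C4-C8 drops to a single bond. The four carbons C7, C8, C4 and C6 end up in the diene `C=C/C=C/COC`. That is the whole change. I write it down and move on.

Now the forecast. The forecaster reasoned that six electrons would move around the ring in a cycle. The forecaster argued that two strong sigma bonds would have to loosen a great deal. It reasoned that the new pi bonds would repay that cost only afterwards. The forecaster judged the help from the methoxymethyl group to be slight. The forecaster guessed a barrier from those costs. Both breaking bonds should stand beyond bonding distance at the transition state. The forecaster guessed a length for each of them. The diene and the carbon dioxide should still be incomplete there. The forecaster concluded that the geometry would sit midway between reactant and products.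

Now the calculation. The path comes first. The path has a single stage. At the top stands a transition state with a single imaginary frequency of 463i cm-1. I look at that mode. Of the stretching of the two breaking bonds in the imaginary mode, C6-C3 makes up 67%.

The carbon-carbon bond deserves a look now. The path opens with C6-C3 measuring 1.52 Å at the reactant end of the path. It reaches C6-C3 measuring 1.77 Å at the transition state. The forecast of 2.25 Å for C6-C3 is 0.48 Å longer than the calculated value.

C7-O2 gets the same treatment. I note C7-O2 measuring 1.44 Å at the reactant end of the path and C7-O2 measuring 2.23 Å at the transition state. The forecast of 2.15 Å for C7-O2 is 0.08 Å shorter than the calculated value and counts as a hit.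

Now the electrons. I want a second measure of these two bonds. By bond order is meant the Wiberg bond order in the IAO basis, by charge the IAO charge, at B3LYP-D3(BJ)/def2-SVP. The two breaking bonds show a bond order of 0.62 for C6-C3 at the transition state and a bond order of 0.24 for C7-O2. The carbon framework shows a bond order of 1.29 for C6-C4, a bond order of 1.45 for C8-C7 and a bond order of 1.44 for C4-C8. The oxygen side shows a bond order of 1.51 for O2-C3. How far along are the two bonds? C6-C3 stands at 36% of its change in bond order, and C7-O2 stands at 73% of its change in bond order. The two breaking bonds have made 55% of their change in bond order on average. The blind forecast that the transition state would be central holds: the transition state is central.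

The energies come last. I need the convention now. The level is ωB97M-V/def2-TZVP//B3LYP-D3(BJ)/def2-SVP in the gas phase and the energies are given in electronic energy, unless something else is named; a barrier is counted from the reactant at its lowest located minimum. I start with the two ends of the reaction: the separate molecules show a reaction energy of 3.9 kcal/mol in electronic energy between the separate, relaxed molecules of the two sides at ωB97M-V/def2-TZVP//B3LYP-D3(BJ)/def2-SVP in the gas phase. I check the medium next. Going from the gas phase to a conductor-like polarizable continuum model of acetonitrile at B3LYP-D3(BJ)/def2-SVP, in electronic energy, lowers the barrier, counted from the reactant at its lowest located minimum, by 2.2 kcal/mol. Going from the gas phase to a conductor-like polarizable continuum model of toluene at B3LYP-D3(BJ)/def2-SVP, in electronic energy, lowers the barrier, counted from the reactant at its lowest located minimum, by 1.2 kcal/mol. Then the height of the climb, level by level. The barrier in electronic energy above the reactant at its lowest located minimum in the gas phase, always with the saddle point and the minima on both sides as optimised at B3LYP-D3(BJ)/def2-SVP, comes to 36.1 kcal/mol at B3LYP-D3(BJ)/def2-SVP, 32.9 kcal/mol at B3LYP-D3(BJ)/def2-TZVP, 45.0 kcal/mol at M06-2X/6-31G(d), 40.3 kcal/mol at ωB97X-D/def2-TZVP and 42.1 kcal/mol at ωB97M-V/def2-TZVP. The blind forecast of 43.0 kcal/mol for the barrier in electronic energy above the reactant at its lowest located minimum at ωB97M-V/def2-TZVP//B3LYP-D3(BJ)/def2-SVP in the gas phase lies 0.9 kcal/mol over the calculated value and counts as a hit.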